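What changes in this reaction, and how high is its barrier?

Start with the drawing and the groups on the reacting atoms: `CCc1cccc(-[n:8]2[n:4][n:6][c:1](C)[n:7]2)c1>>CCc1cccc([N-:8][N+:7]#[C:1]C)c1.[N:4]#[N:6]`. The step drawn here, read from left to right, is a loss of dinitrogen from a 2-substituted tetrazole to a nitrile imine.

The reactant is built on a five-membered ring of four nitrogens and one carbon, joined in the sequence N8, N4, N6, C1, N7 and back to N8. N8 bears an aromatic six-membered ring, and an ethyl group stands meta to that nitrogen. C1 bears a methyl group and is bonded to N6 and N7. N8 is bonded to N4 and N7, which places N7 between the two substituted ring atoms. N4 and N6 are neighbours and carry no substituent.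

Two bonds break: C1-N6 and N8-N4. The ring opens at these bonds, and N4 and N6 leave as dinitrogen, joined by a triple bond. In the other product, C1-N7 is drawn as a triple bond, N7 bears a positive charge, and N8 bears a negative charge.

Barriers from the minimum at the reactant end of the path, in electronic energy, in the gas phase, on geometries optimised at B3LYP-D3(BJ)/def2-SVP. The barrier of this step: 39.6 kcal/mol at B3LYP-D3(BJ)/def2-SVP; 36.2 kcal/mol at B3LYP-D3(BJ)/def2-TZVP; the move, -3.4 kcal/mol. The moves of 67 steps computed alike in its class have the median -3.4 kcal/mol; eight of ten moves range from -3.7 kcal/mol to -3.3 kcal/mol: this step lies inside that span. For a next step computed alike expect the barrier at B3LYP-D3(BJ)/def2-TZVP within 0.3 kcal/mol of its barrier at B3LYP-D3(BJ)/def2-SVP plus the class's median: among the steps counted the allowance covered eight of ten or more. Left as they are, this step's two barriers are 3.4 kcal/mol apart; after the median is added the sum, 36.2 kcal/mol, stands 0.0 kcal/mol away, within the allowance. This step is one of the 67 steps counted.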